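Look at the two molecules and begin with the groups on the atoms that will react. In `C/[CH:8]=[N+:9](/C)[O-:7]` a methyl group sits on C8 and another on N9, with the formal positive charge on N9 and the formal negative charge on O7. In `CCC/[CH:2]=[CH:4]\C` a propyl group sits on C2 and a methyl group on C4. You can now write the whole step: `C/[CH:8]=[N+:9](/C)[O-:7].CCC/[CH:2]=[CH:4]\C>>CCC[C@@H:2]1[C@H:8](C)[N:9](C)[O:7][C@@H:4]1C`. The step drawn here, read from left to right, is a 1,3-dipolar cycloaddition of a nitrone to an alkene.

What has to change? Two bonds form, C8-C2 and O7-C4. C8-N9 drops to a single bond, and C2-C4 drops to a single bond. The product carries a five-membered ring of C2, C8, N9, O7 and C4. At the saddle point the reacting atoms form a ring of five atoms, and its shape is exo. That saddle point and the minima on both sides were optimised at B3LYP-D3(BJ)/def2-SVP, and every other level you meet today is a single point on those geometries. How high is the barrier, and how far does the number differ from level to level? What reaction energy goes with it?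

Here the level is B3LYP-D3(BJ)/def2-SVP in the gas phase, energies are told in electronic energy and a barrier is measured from the separated molecules, save where something else is named. Your starting value is a barrier of 11.2 kcal/mol in electronic energy above the separated molecules at B3LYP-D3(BJ)/def2-SVP in the gas phase. Keep the geometries and change the level. One single point brings a barrier of 20.3 kcal/mol in electronic energy above the separated molecules at B3LYP/6-31G(d)//B3LYP-D3(BJ)/def2-SVP in the gas phase. The next comes to a barrier of 11.2 kcal/mol in electronic energy above the separated molecules at B3LYP-D3(BJ)/6-31G(d)//B3LYP-D3(BJ)/def2-SVP in the gas phase. Turn to another functional on the basis set of the geometry and you meet a barrier of 10.5 kcal/mol in electronic energy above the separated molecules at PBE0-D3(BJ)/def2-SVP//B3LYP-D3(BJ)/def2-SVP in the gas phase. Two levels remain, each with a functional and a basis set of its own. The first of them yields a barrier of 15.4 kcal/mol in electronic energy above the separated molecules at M06-2X/6-311+G(d,p)//B3LYP-D3(BJ)/def2-SVP in the gas phase. The second yields a barrier of 16.5 kcal/mol in electronic energy above the separated molecules at ωB97M-V/def2-TZVP//B3LYP-D3(BJ)/def2-SVP in the gas phase.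

Now the other end of the step. The optimised structures themselves give a reaction energy of -26.8 kcal/mol in electronic energy between the separate, relaxed molecules of the two sides at B3LYP-D3(BJ)/def2-SVP in the gas phase. In the same order of levels you then read a reaction energy of -19.3 kcal/mol in electronic energy between the separate, relaxed molecules of the two sides at B3LYP/6-31G(d)//B3LYP-D3(BJ)/def2-SVP in the gas phase, and next a reaction energy of -28.2 kcal/mol in electronic energy between the separate, relaxed molecules of the two sides at B3LYP-D3(BJ)/6-31G(d)//B3LYP-D3(BJ)/def2-SVP in the gas phase. The third single point has a reaction energy of -33.4 kcal/mol in electronic energy between the separate, relaxed molecules of the two sides at PBE0-D3(BJ)/def2-SVP//B3LYP-D3(BJ)/def2-SVP in the gas phase. Then come a reaction energy of -31.5 kcal/mol in electronic energy between the separate, relaxed molecules of the two sides at M06-2X/6-311+G(d,p)//B3LYP-D3(BJ)/def2-SVP in the gas phase and a reaction energy of -30.7 kcal/mol in electronic energy between the separate, relaxed molecules of the two sides at ωB97M-V/def2-TZVP//B3LYP-D3(BJ)/def2-SVP in the gas phase.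

Back to the barrier: how far does each level stand from the geometry's own? Go through them in the same order. For the first single point, from B3LYP-D3(BJ)/def2-SVP to B3LYP/6-31G(d)//B3LYP-D3(BJ)/def2-SVP the barrier, counted from the separated molecules, rises by 9.1 kcal/mol; both barriers are in electronic energy in the gas phase. For the second, from B3LYP-D3(BJ)/def2-SVP to B3LYP-D3(BJ)/6-31G(d)//B3LYP-D3(BJ)/def2-SVP the barrier, counted from the separated molecules, moves by 0.0 kcal/mol: the two values count as about the same; both barriers are in electronic energy in the gas phase. On to the third: from B3LYP-D3(BJ)/def2-SVP to PBE0-D3(BJ)/def2-SVP//B3LYP-D3(BJ)/def2-SVP the barrier, counted from the separated molecules, moves by 0.7 kcal/mol: the two values count as about the same; both barriers are in electronic energy in the gas phase. For the fourth, from B3LYP-D3(BJ)/def2-SVP to M06-2X/6-311+G(d,p)//B3LYP-D3(BJ)/def2-SVP the barrier, counted from the separated molecules, rises by 4.2 kcal/mol; both barriers are in electronic energy in the gas phase. And for the fifth, from B3LYP-D3(BJ)/def2-SVP to ωB97M-V/def2-TZVP//B3LYP-D3(BJ)/def2-SVP the barrier, counted from the separated molecules, rises by 5.3 kcal/mol; both barriers are in electronic energy in the gas phase.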